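Take the structures as drawn: `CC(C)(C)[N+:9](=[CH2:1])[O-:8].FC[C:2]#[CH:7]>>CC(C)(C)[N:9]1[CH2:1][CH:7]=[C:2](CF)[O:8]1`. Look at the left partner. N9 carries a tert-butyl group and a formal positive charge, O8 next to it carries the negative charge, and C1 is a bare methylene end, double-bonded to N9. Now the right partner. C7 is the terminal alkyne carbon with its one hydrogen, and C2, at the other end of the triple bond, holds the fluoromethyl group. Which atoms meet? The new bonds are C1-C7 and O8-C2, and C1-N9 drops to a single bond, so N9, C1, C7, C2 and O8 end up in a ring of five atoms, with a double bond between C7 and C2.

The step drawn here, read from left to right, is a 1,3-dipolar cycloaddition of a nitrone to an alkyne.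

Two questions are open. How high is the barrier of this step? And once you have a number, what exactly is it a number of? Before any height, fix the terms: unless something else is named, an energy here is an electronic energy at ωB97M-V/def2-TZVP on geometries from B3LYP-D3(BJ)/def2-SVP in the gas phase and a barrier is counted from the separated molecules. This step faces a 9.6 kcal/mol barrier above the separated molecules, in electronic energy at ωB97M-V/def2-TZVP//B3LYP-D3(BJ)/def2-SVP in the gas phase.

Can the same saddle point carry another number? Yes, once you move the zero. The two molecules also meet in a complex at the reactant end of the path. Start the count there and the step has a 16.0 kcal/mol barrier above the complex of the two partners, in electronic energy at ωB97M-V/def2-TZVP//B3LYP-D3(BJ)/def2-SVP in the gas phase. What separates the two zeros at the level of the geometries? Counted from the complex of the two partners the barrier in electronic energy at B3LYP-D3(BJ)/def2-SVP in the gas phase is 7.9 kcal/mol higher than counted from the separated molecules. The depth of the complex is no sharp number here: in a double-zeta basis close partners borrow each other's basis functions, and that lowers both the complex and the transition state by a few kcal/mol against the separated molecules.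

Now go back to the separated molecules as your zero, keep the geometries, and change the level instead. What does each level give? On the geometries optimised at B3LYP-D3(BJ)/def2-SVP, the saddle point's and those of the minima on both sides, the barrier in electronic energy above the separated molecules in the gas phase comes to 4.5 kcal/mol at B3LYP-D3(BJ)/def2-SVP, 10.0 kcal/mol at B3LYP/6-31G(d), 8.9 kcal/mol at B3LYP-D3(BJ)/def2-TZVP, 3.0 kcal/mol at PBE0-D3(BJ)/def2-SVP and 9.6 kcal/mol at ωB97M-V/def2-TZVP.

Next, set each one against the level of the geometries themselves, one change at a time. In electronic energy in the gas phase, the change from B3LYP-D3(BJ)/def2-SVP to B3LYP/6-31G(d)//B3LYP-D3(BJ)/def2-SVP raises the barrier, counted from the separated molecules, by 5.5 kcal/mol. The second change goes the same way: in electronic energy in the gas phase, the change from B3LYP-D3(BJ)/def2-SVP to B3LYP-D3(BJ)/def2-TZVP//B3LYP-D3(BJ)/def2-SVP raises the barrier, counted from the separated molecules, by 4.4 kcal/mol. The third goes the other way: in electronic energy in the gas phase, the change from B3LYP-D3(BJ)/def2-SVP to PBE0-D3(BJ)/def2-SVP//B3LYP-D3(BJ)/def2-SVP lowers the barrier, counted from the separated molecules, by 1.5 kcal/mol.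

Last, what happens when you surround the molecules with a continuum? Take the weaker-numbered pair of media in turn, one model after the other. At B3LYP-D3(BJ)/def2-SVP, in electronic energy, a conductor-like polarizable continuum model of toluene in place of the gas phase raises the barrier, counted from the separated molecules, by 1.9 kcal/mol. Its partner model comes next: at B3LYP-D3(BJ)/def2-SVP, in electronic energy, the SMD (solvation model based on density) continuum model of toluene in place of the gas phase raises the barrier, counted from the separated molecules, by 1.3 kcal/mol. Then the other medium, with the same two kinds of model. At B3LYP-D3(BJ)/def2-SVP, in electronic energy, a conductor-like polarizable continuum model of acetonitrile in place of the gas phase raises the barrier, counted from the separated molecules, by 3.4 kcal/mol. And the second model: at B3LYP-D3(BJ)/def2-SVP, in electronic energy, the SMD (solvation model based on density) continuum model of acetonitrile in place of the gas phase raises the barrier, counted from the separated molecules, by 2.4 kcal/mol.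

Where does the step lead? The path shows a reaction energy that comes to -43.7 kcal/mol between the minima at the two ends of the path, in electronic energy at B3LYP-D3(BJ)/def2-SVP in the gas phase. The step has a reaction energy that comes to -45.6 kcal/mol between the minima at the two ends of the path, in electronic energy at ωB97M-V/def2-TZVP//B3LYP-D3(BJ)/def2-SVP in the gas phase.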